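The cyclopropyl member is drawn as `C[Si:3](C)(C)[CH2:7][C:2](C1CC1)=[O:5]>>C[Si:3](C)(C)[O:5][C:2](C1CC1)=[CH2:7]`, and the acetoxymethyl member as `CC(=O)OC[C:2](=[O:5])[CH2:7][Si:3](C)(C)C>>CC(=O)OC[C:2]([O:5][Si:3](C)(C)C)=[CH2:7]`. The two reactions drawn here belong to one class: read from left to right, each is a 1,3-shift of a silyl group from carbon to oxygen.

Both reactions share one reacting chain of four atoms: silicon Si3, which carries three methyl groups, is bonded to the methylene carbon C7, C7 is bonded to the carbonyl carbon C2, and C2 bears the carbonyl oxygen O5. Each starting molecule is a ketone with a trimethylsilylmethyl group on its carbonyl carbon. In both, the bond Si3-O5 forms and the bond Si3-C7 breaks; C7-C2 rises to a double bond and C2-O5 drops to a single bond. The one group that differs stands on C2, the atom of the chain that lies between C7 and O5 and keeps its three neighbours. In the cyclopropyl member that group is a three-membered carbon ring, joined to C2 through one ring carbon. In the acetoxymethyl member it is a methylene carbon bearing an acetate ester through the ester's single-bonded oxygen, and the ester atoms lie further off from the chain. Both products are silyl enol ethers: O5 carries the trimethylsilyl group, C7 is a terminal methylene, and C2 bears the cyclopropyl ring in one product and the acetoxymethyl group in the other.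

The two barriers have the same kind of zero: the reactant at its lowest located minimum; one set of geometries, from the gas phase, serves both media; every barrier below is an electronic energy at B3LYP-D3(BJ)/def2-SVP; two barriers that lie 1.0 kcal/mol or less apart count as too close to call. In the gas phase the calculation gives 34.1 kcal/mol for the cyclopropyl member and 38.0 kcal/mol for the acetoxymethyl member; the gap is 3.9 kcal/mol, and the lower barrier is the cyclopropyl member's. The barriers in a conductor-like polarizable continuum model of toluene are 35.1 kcal/mol for the cyclopropyl member and 38.5 kcal/mol for the acetoxymethyl member; between the two lies a gap of 3.4 kcal/mol, the cyclopropyl member being the lower. With the change of medium the cyclopropyl member's barrier moves by +1.0 kcal/mol and the acetoxymethyl member's by +0.5 kcal/mol: the gap (the acetoxymethyl member's barrier less the cyclopropyl member's) goes from +3.9 kcal/mol to +3.4 kcal/mol and so moves by 0.5 kcal/mol. Taking the counted pairs of the class together, 150 pairs of 150 reactions, the median size of a barrier's move is 0.4 kcal/mol, that of a gap's move 0.3 kcal/mol; 0.6 kcal/mol or less is the move of eight gaps in ten; where the gap is called in the gas phase, in 98 pairs, the order holds in the conductor-like model of toluene in 92, turns in none and is too close to call in 6; this pair is one of those counted. As for a further pair of this class, the gap in the conductor-like model of toluene is estimated as the gap in the gas phase, plus or minus 0.6 kcal/mol in eight cases of ten; the barriers themselves move somewhat further: 0.4 kcal/mol in the median against 0.3 kcal/mol, less than twice as far; how true the continuum model is lies outside these numbers. This pair's gap moves by 0.5 kcal/mol, within the allowance of 0.6 kcal/mol; the order of the two holds, with the cyclopropyl member the lower in the gas phase as in the conductor-like model of toluene.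

How often such an estimate holds was counted on some computed cases of the class; for further cases it may hold less often.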